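`C[C:4](C)=[O+:7][O-:1].Fc1cccc(C[NH2:8])c1`

Two methyl groups sit on C4 of the carbonyl oxide `C[C:4](C)=[O+:7][O-:1]`, and C4 bears no hydrogen. C4 is double-bonded to O7, which carries the formal plus charge; O7 is singly bonded to the end oxygen O1, which carries the formal minus charge. The partner is the amine `Fc1cccc(C[NH2:8])c1`: N8 bears two hydrogens, one of them H8, and a methylene group, and that methylene stands on a benzene ring with a fluorine meta to it. The product side is one molecule, `C[C:4](C)([O:7][OH:1])[NH:8]Cc1cccc(F)c1`. As drawn, from left to right, this step is an addition of an N-H bond across a carbonyl oxide. On the product side C4-N8 is a new bond, and O1-H8 is a new bond. N8-H8 is gone: H8 passes from N8 to O1. C4-O7 drops to a single bond. C4 in the product bears four single bonds, to two methyl carbons, O7 and N8. O7 and O1 make up a hydroperoxide group on C4, with H8 at its end, and N8 bears one hydrogen, C4 and the methylene group. No atom of the product carries a formal charge. Each reaction energy is taken between the separate, relaxed molecules of the two sides; electronic energies in the gas phase are used throughout; the two levels differ in how the energy is computed, not in the structures: the geometries are those of B3LYP-D3(BJ)/def2-SVP. At M06-2X/def2-TZVP this step's reaction energy is -45.2 kcal/mol; at ωB97M-V/def2-TZVP it is -44.3 kcal/mol, a shift of +0.9 kcal/mol. In this class, with 41 steps counted, the same change of level shifts the reaction energy by +0.9 kcal/mol in the median, by +0.4 kcal/mol to +1.6 kcal/mol in eight of ten; this step is among those counted and lies inside that span. Given a further step of the class, its reaction energy at M06-2X/def2-TZVP plus 0.9 kcal/mol stands for the one at ωB97M-V/def2-TZVP, usually to within 0.7 kcal/mol (how far that span reaches from its median); it is the shift's spread that the margin measures: how near either level comes to the true value is another matter; in this class the margin exceeds half of the median shift (0.7 kcal/mol against 0.9 kcal/mol): eight of ten counted steps shift the same way, by anything from +0.4 kcal/mol to +1.6 kcal/mol, so the rule gives the direction rather than the size. On this step -45.2 kcal/mol plus 0.9 kcal/mol gives -44.3 kcal/mol, which is the value computed at ωB97M-V/def2-TZVP to the tenth; without the median shift the two values lie 0.9 kcal/mol apart.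

How often such an estimate holds was counted on some computed cases of the class; for further cases it may hold less often.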